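`CC(C)(C)O/[C:1]([CH:9]=[CH2:11])=[CH:6]/[CH:10]=[CH:4]\[CH3:3]>>CC(C)(C)O[C:1](=[CH:9]/[CH3:11])/[CH:6]=[CH:10]\[CH:4]=[CH2:3]`

`Fc1ccc(/[C:1]([CH:9]=[CH2:11])=[CH:6]/[CH:10]=[CH:4]\[CH3:3])cc1>>Fc1ccc([C:1](=[CH:9]/[CH3:11])/[CH:6]=[CH:10]\[CH:4]=[CH2:3])cc1`

The two reactions drawn here belong to one class: read from left to right, each is a [1,7]-sigmatropic hydrogen shift.

The group on C1 is the single change between the two structures: the tert-butoxy member carries a tert-butoxy group, bound to C1 through its oxygen, and the 4-fluorophenyl member carries a 4-fluorophenyl group, bound to C1 through a ring carbon, with the fluorine on the opposite ring carbon. Each molecule is an open-chain conjugated triene whose seven chain carbons run C11, C9, C1, C6, C10, C4, C3. C11 is a terminal methylene carbon, C3 a terminal methyl carbon. In both members H3 passes from C3 to C11: H3-C3 breaks and H3-C11 forms. Along the chain, C3-C4, C10-C6 and C1-C9 each rise to a double bond, while C4-C10, C6-C1 and C9-C11 each drop to a single bond. C1 stands two bonds from C11 and four bonds from C3: the changed group sits inside the reacting chain, on a carbon with no bond to H3 on either side of the reaction. Each product is again a triene on the seven-carbon chain, now with a methyl end at C11 and a methylene end at C3, and the group remains on C1.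

The two barriers have one kind of zero: the reactant at its lowest located minimum; the barriers are told in electronic energy, all of them at B3LYP-D3(BJ)/def2-SVP; the energies in both media rest on the geometries optimised in the gas phase; gaps of 1.0 kcal/mol or less are left uncalled. In the gas phase the calculation gives 22.9 kcal/mol for the tert-butoxy member and 21.8 kcal/mol for the 4-fluorophenyl member; the 4-fluorophenyl member's is the lower by 1.1 kcal/mol. The tert-butoxy member comes to a barrier of 23.2 kcal/mol in a conductor-like polarizable continuum model of toluene, the 4-fluorophenyl member to one of 22.0 kcal/mol; between the two lies a gap of 1.2 kcal/mol, the 4-fluorophenyl member being the lower. The barriers move by +0.3 kcal/mol for the tert-butoxy member and by +0.2 kcal/mol for the 4-fluorophenyl member between the gas phase and the conductor-like model of toluene; taken as the 4-fluorophenyl member's barrier less the tert-butoxy member's, the gap is -1.1 kcal/mol in the gas phase and -1.2 kcal/mol in the conductor-like model of toluene, a move of 0.1 kcal/mol. Across 164 counted pairs of 66 reactions in this class, a barrier's move has a median size of 0.3 kcal/mol, a gap's move one of 0.1 kcal/mol, and eight of ten gaps move by no more than 0.3 kcal/mol; where the gap is called in the gas phase, in 102 pairs, the order holds in the conductor-like model of toluene in 98, turns in none and is too close to call in 4; this pair is one of those counted. If a further pair of this class is in question, the gap in the conductor-like model of toluene is usually found within 0.3 kcal/mol of the gap in the gas phase; against a gap's 0.1 kcal/mol, a barrier's own median move is 0.3 kcal/mol: twice as much or more; these numbers are on the change of medium alone, not on how true the continuum model is. The gap of this pair moves by 0.1 kcal/mol, which lies within the 0.3 kcal/mol of eight in ten; the order of the two holds, with the 4-fluorophenyl member the lower in the gas phase as in the conductor-like model of toluene.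

How often such an estimate holds was counted on some computed cases of the class; for further cases it may hold less often.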